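I look at the step as drawn, `C[C:1](=[O:3])[CH:5]=[C:10]=[O:6].CC(C)[C:9]#[CH:4]>>CC(C)[c:9]1[o:3][c:1](C)[cH:5][c:10](=[O:6])[cH:4]1`, and start with the groups on the reacting atoms. C1 carries a methyl group and a double bond to O3. C5 bears one hydrogen and links C1 to C10. C10 is the central ketene carbon, double-bonded to O6. On the alkyne, C9 carries the isopropyl group and C4 carries a hydrogen. Two bonds must form: O3-C9 and C10-C4. C1-C5 rises to a double bond, while O3-C1 and C5-C10 each drop to a single bond and C4-C9 drops from a triple to a double bond. The product holds a six-membered ring.

As drawn, from left to right, this step is a [4+2] cycloaddition of an alpha-oxoketene with an alkyne to a 4H-pyran-4-one.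

The forecaster reasoned that C10 should be strongly electrophilic, since O6 and the acetyl group should both pull density from it. The forecaster expected C10 to reach for C4 as the alkyne end best able to donate. The forecaster argued that alkynes should be stiffer and poorer partners than alkenes, and that the alkyl group should add some cost near C9. For the overall change, the forecaster reasoned that two pi bonds would be traded for two sigma bonds. It reasoned that the high-energy cumulene would be removed and that the conjugated pyrone would add its own stabilization. It concluded that these changes should release energy.

Now I need a number. Unless something else is named, an energy here is an electronic energy at ωB97M-V/def2-TZVP on geometries from B3LYP-D3(BJ)/def2-SVP in the gas phase, and a barrier is counted from the separated molecules. The calculation finds a barrier in electronic energy above the separated molecules at ωB97M-V/def2-TZVP//B3LYP-D3(BJ)/def2-SVP in the gas phase that comes to 19.2 kcal/mol. The blind forecast of 24.0 kcal/mol for the barrier in electronic energy above the separated molecules at ωB97M-V/def2-TZVP//B3LYP-D3(BJ)/def2-SVP in the gas phase came out 4.8 kcal/mol too high.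

I take the kinds of energy one at a time. The saddle point then stands at a barrier in electronic energy with zero-point energy above the separated molecules at ωB97M-V/def2-TZVP//B3LYP-D3(BJ)/def2-SVP in the gas phase that comes to 20.1 kcal/mol. Going from electronic energy to electronic energy with zero-point energy at B3LYP-D3(BJ)/def2-SVP in the gas phase moves the barrier, counted from the separated molecules, by 0.9 kcal/mol, which counts as about the same.

The enthalpy of activation is the heat content of the saddle point minus that of the separated molecules, with thermal motion counted on top of the zero-point energy. I write down a barrier in enthalpy above the separated molecules at ωB97M-V/def2-TZVP//B3LYP-D3(BJ)/def2-SVP in the gas phase that comes to 19.7 kcal/mol. Going from electronic energy to enthalpy at B3LYP-D3(BJ)/def2-SVP in the gas phase moves the barrier, counted from the separated molecules, by 0.5 kcal/mol, which counts as about the same.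

Free energy is the next kind, and I begin with the harmonic treatment. That treatment gives a barrier in free energy (harmonic, 1 atm) above the separated molecules at ωB97M-V/def2-TZVP//B3LYP-D3(BJ)/def2-SVP in the gas phase that comes to 32.3 kcal/mol. Going from electronic energy to free energy (harmonic, 1 atm) at B3LYP-D3(BJ)/def2-SVP in the gas phase raises the barrier, counted from the separated molecules, by 13.1 kcal/mol.

Now the low modes. The treatment after Grimme gives a barrier in free energy (low modes after Grimme, 1 atm) above the separated molecules at ωB97M-V/def2-TZVP//B3LYP-D3(BJ)/def2-SVP in the gas phase that comes to 33.3 kcal/mol.

The standard state is the last thing I change. The harmonic treatment now gives a barrier in free energy (harmonic, 1 M) above the separated molecules at ωB97M-V/def2-TZVP//B3LYP-D3(BJ)/def2-SVP in the gas phase that comes to 30.4 kcal/mol. With the low modes after Grimme, I arrive at a barrier in free energy (low modes after Grimme, 1 M) above the separated molecules at ωB97M-V/def2-TZVP//B3LYP-D3(BJ)/def2-SVP in the gas phase that comes to 31.4 kcal/mol.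

Where does the step lead? The step has a reaction energy in electronic energy between the separate, relaxed molecules of the two sides at ωB97M-V/def2-TZVP//B3LYP-D3(BJ)/def2-SVP in the gas phase that comes to -59.1 kcal/mol. The blind forecast of -62.0 kcal/mol for the reaction energy in electronic energy between the separate, relaxed molecules of the two sides at ωB97M-V/def2-TZVP//B3LYP-D3(BJ)/def2-SVP in the gas phase came out 2.9 kcal/mol too low. The path has a reaction energy in electronic energy between the minima at the two ends of the path at ωB97M-V/def2-TZVP//B3LYP-D3(BJ)/def2-SVP in the gas phase that comes to -54.3 kcal/mol. I also record a reaction energy in electronic energy between the minima at the two ends of the path at B3LYP-D3(BJ)/def2-SVP in the gas phase that comes to -58.6 kcal/mol.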